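`COC(=O)[c:8]1c(=O)o[cH:6][cH:2][cH:5]1.NC(=O)[CH:3]=[CH2:4]`

The structures as drawn already separate the reacting atoms of the ring from one another. C8 bears the methyl ester group and is also bonded to the ring carbonyl carbon, whereas C6 is bonded to the ring oxygen. C2 and C5 lie between these two termini, each carrying a hydrogen. In the smaller partner, C3 carries the amide group and C4 is a methylene end. The reaction as drawn is `COC(=O)[c:8]1c(=O)o[cH:6][cH:2][cH:5]1.NC(=O)[CH:3]=[CH2:4]>>COC(=O)[C@:8]12C(=O)O[C@H:6]([CH:2]=[CH:5]1)[C@@H:3](C(N)=O)[CH2:4]2`. As drawn, from left to right, this step is a Diels-Alder reaction of a 2-pyrone with an alkene. Two bonds form, C8-C4 and C6-C3. C5-C2 rises to a double bond, while C8-C5, C2-C6 and C4-C3 each drop to a single bond.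

The forecaster reasoned that both partners were electron-poor and that the frontier orbital gap would not be small. It thought this pairing would push the barrier up, but that the strongly polarized ring should still give decent orbital mixing. The forecaster argued that C4 should carry the larger orbital coefficient and should pair naturally with C8, so C8-C4 would run ahead of C6-C3. It expected no intermediate, only a single continuous stage through one transition state. The forecaster judged that the new bonds would be only partly formed at that transition state, which should therefore stand at a central position.

What follows is electronic energy at B3LYP-D3(BJ)/def2-SVP in the gas phase wherever nothing else is named, with each barrier counted from the complex of the two partners. The charges are IAO charges and the bond orders are of Wiberg's kind, in the IAO basis. The two distances to follow are C8-C4 and C6-C3: 24% into the stretch of the path in which the bonds change, the electronic energy at B3LYP-D3(BJ)/def2-SVP in the gas phase stands at 16.2 kcal/mol above the complex of the two partners; C8-C4 is 2.46 Å long (bond order 0.13), C6-C3 is 2.42 Å long (0.14).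

Where does the transition state lie on this stretch? The transition state comes at 49% of the stretch of the path in which the bonds change. The blind forecast that the transition state would be central holds: judged by how far the bond changes have come at the transition state, 41% on average (under 40% early, over 60% late), the transition state is central; the per cent of the stretch says where it lies on the way, which is another measure.

How high is the saddle point? The calculation gives a barrier in electronic energy above the complex of the two partners at ωB97M-V/def2-TZVP//B3LYP-D3(BJ)/def2-SVP in the gas phase that comes to 24.1 kcal/mol. The path itself carries a barrier in electronic energy above the complex of the two partners at B3LYP-D3(BJ)/def2-SVP in the gas phase that comes to 21.9 kcal/mol. The blind forecast of 22.0 kcal/mol for the barrier in electronic energy above the complex of the two partners at B3LYP-D3(BJ)/def2-SVP in the gas phase was 0.1 kcal/mol too high, which counts as a hit.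

Do C8-C4 and C6-C3 change together or one after the other? C8-C4 reaches half of its change at 56% of the stretch of the path in which the bonds change, and C6-C3 reaches half of its change at 53% of that stretch. The blind forecast that C8-C4 would change before C6-C3 along the path stays open: the calculation does not settle it. As for the form of the path, the forecast that the path would run in one stage holds: the path runs in one stage.

Then come C8-C4 and C6-C3 once more: 73% into the stretch of the path in which the bonds change, the electronic energy at B3LYP-D3(BJ)/def2-SVP in the gas phase stands at 11.8 kcal/mol above the complex of the two partners; C8-C4 is 2.00 Å long (bond order 0.67), C6-C3 is 1.83 Å long (0.76).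

At 73% of that stretch the path is not yet at its end: the energy there lies 28.7 kcal/mol above the minimum at the product end of the path. The step carries a -16.9 kcal/mol reaction energy in electronic energy between the minima at the two ends of the path at B3LYP-D3(BJ)/def2-SVP in the gas phase. For steps of this kind the more reliable ωB97M-V/def2-TZVP puts the reaction energy about 7 kcal/mol lower than B3LYP-D3(BJ)/def2-SVP does, which would make it about -24 kcal/mol for this step.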